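Both reactions start from the same molecule, `C[CH:9]=[C:4]=O`, a ketene with a methyl group on C9 and an oxygen on C4. Its partner is an aldehyde, and the aldehyde is the one thing that differs: `CC(C)[CH:1]=[O:3]` carries an isopropyl group on C1, and `[O:3]=[CH:1]C(F)(F)F` carries a trifluoromethyl group on the same atom. The product in each case is a four-membered lactone. C9-C1 forms and C4-O3 forms. The varied group stands directly on C1, an atom that takes on a new bond.

What should a change on that atom do to the barrier? The forecaster reasoned that the bond between C9 and C1 would be the hard part of the closure. It reasoned that the barrier would depend on how willing C1 was to accept electron density from C9. An isopropyl group should push electron density toward the carbonyl and should make the aldehyde a poorer electrophile. A trifluoromethyl group should draw electron density away from C1 and should make that carbon more positive. The forecaster expected the trifluoromethyl member to have the lower barrier, and it also guessed how wide the gap would be.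

Barriers are counted from the separated molecules; unless something else is named they are given in electronic energy, in the gas phase, at ωB97M-V/def2-TZVP//B3LYP-D3(BJ)/def2-SVP. First the direction: the blind forecast that the trifluoromethyl member would have the lower barrier holds: the barrier in electronic energy above the separated molecules at ωB97M-V/def2-TZVP//B3LYP-D3(BJ)/def2-SVP in the gas phase for the isopropyl member, 22.5 kcal/mol, is higher than that for the trifluoromethyl member, 17.9 kcal/mol. The size of the gap comes next. The blind forecast of 6.0 kcal/mol for the gap by which the trifluoromethyl member would lie below the other, both barriers taken in electronic energy above the separated molecules at ωB97M-V/def2-TZVP//B3LYP-D3(BJ)/def2-SVP in the gas phase, came out 1.4 kcal/mol too large, which counts as a hit.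

How large is that gap in the calculation itself? The barrier in electronic energy above the separated molecules at ωB97M-V/def2-TZVP//B3LYP-D3(BJ)/def2-SVP in the gas phase of the trifluoromethyl member lies 4.6 kcal/mol below that of the isopropyl member.

Where does this difference show in the structures? The bond to ask about next is C9-C1, the one that reaches the varied atom. In the optimised structures, C9-C1 at the transition state of the trifluoromethyl member, 2.03 Å, is shorter than that bond at the transition state of the isopropyl member, 2.40 Å. A length is one measure, and a sceptic asks for another. By bond order is meant the Wiberg bond order in the IAO basis, at B3LYP-D3(BJ)/def2-SVP. On that measure, the share of its change in bond order that C9-C1 has made at the transition state of the trifluoromethyl member, 43%, is larger than that at the transition state of the isopropyl member, 30%.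

What, then, of the other new bond, the one that joins O3 to C4? C4-O3 at the transition state of the trifluoromethyl member, 2.10 Å, is longer than that bond at the transition state of the isopropyl member, 1.71 Å. In bond order, the share of its change in bond order that C4-O3 has made at the transition state of the trifluoromethyl member, 23%, is smaller than that at the transition state of the isopropyl member, 47%.

Where on the path do the two transition states stand? The transition state is early in both members.

Where does each member's step end? The reaction energy in electronic energy between the separate, relaxed molecules of the two sides at ωB97M-V/def2-TZVP//B3LYP-D3(BJ)/def2-SVP in the gas phase for the trifluoromethyl member, -41.1 kcal/mol, is lower than that for the isopropyl member, -35.5 kcal/mol.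

Does the C4-O3 distance at the transition state go along with the barrier here?

In this pair the lower barrier in electronic energy above the separated molecules at ωB97M-V/def2-TZVP//B3LYP-D3(BJ)/def2-SVP in the gas phase goes with the longer C4-O3 distance at the transition state.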